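`C/[N:7]=[C:2](N)\[CH:6]=[C:3](/C)O`

Two bonds have to be made: C2-C3 forms and C6-N7 forms. Nothing in the drawn structures is cut outright. The starting molecule `C/[N:7]=[C:2](N)\[CH:6]=[C:3](/C)O` is an open chain in which N7 is doubly bonded to C2, C2 is singly bonded to C6, and C6 is doubly bonded to C3. C2 carries the amino group; C3 carries a methyl group and the hydroxyl group; N7 carries a methyl group. In the product `C[N:7]1[C:2]2(N)[CH:6]1[C:3]2(C)O` these four atoms are tied into two three-membered rings that share the bond between C2 and C6. To allow that, C2-N7 drops to a single bond and C3-C6 drops to a single bond. At the saddle point the reacting atoms form a ring of four atoms.

What has to be known before any height is quoted? A height means something only once its convention has been said. For everything below, the level is B3LYP-D3(BJ)/def2-SVP in the gas phase and the energies are given in electronic energy, unless something else is named; a barrier is counted from the minimum at the reactant end of the path.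

How high is the saddle point above the open chain at the level that found the geometries? The optimised structures yield a 92.6 kcal/mol barrier in electronic energy above the minimum at the reactant end of the path at B3LYP-D3(BJ)/def2-SVP in the gas phase. And where does the bicyclic product lie? For the two ends of the path the same calculation returns a reaction energy in electronic energy between the minima at the two ends of the path at B3LYP-D3(BJ)/def2-SVP in the gas phase that comes to 64.0 kcal/mol.

What do the same structures give at the next level in line? A single point on each of them brings a 93.1 kcal/mol barrier in electronic energy above the minimum at the reactant end of the path at B3LYP/def2-SVP//B3LYP-D3(BJ)/def2-SVP in the gas phase. Put as a shift, at B3LYP-D3(BJ)/def2-SVP, in electronic energy, the D3(BJ) dispersion term moves the barrier, counted from the minimum at the reactant end of the path, by 0.4 kcal/mol, which counts as about the same. The product end, treated in the same way, shows a reaction energy in electronic energy between the minima at the two ends of the path at B3LYP/def2-SVP//B3LYP-D3(BJ)/def2-SVP in the gas phase that comes to 63.3 kcal/mol.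

What does a level with another name throughout make of the same structures? Single points there come out with an 89.8 kcal/mol barrier in electronic energy above the minimum at the reactant end of the path at ωB97M-V/def2-TZVP//B3LYP-D3(BJ)/def2-SVP in the gas phase. For the product end they give a reaction energy in electronic energy between the minima at the two ends of the path at ωB97M-V/def2-TZVP//B3LYP-D3(BJ)/def2-SVP in the gas phase that comes to 60.4 kcal/mol. Which way does the barrier shift against the geometry's own level, and by how much? Here in electronic energy in the gas phase, the change from B3LYP-D3(BJ)/def2-SVP to ωB97M-V/def2-TZVP//B3LYP-D3(BJ)/def2-SVP lowers the barrier, counted from the minimum at the reactant end of the path, by 2.9 kcal/mol.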